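Set before `C=C[C:1]#[N:5].C[O:8][C:9](C)=[CH2:3]>>C=C/[C:1](=[N:5]/[H])[O:8]C.C[C:9]#[CH:3]`, the forecaster pictured H3 moving from C3 to N5 and O8 moving from C9 to C1 around a ring of six atoms. As drawn, C9 bears O8 with its methyl group, a second methyl group and a double bond to C3, and C3 bears H3 and one further hydrogen. C1 bears a vinyl group and a triple bond to N5. In the reaction, H3-N5 and O8-C1 form, while C3-H3 and C9-O8 break. The product side draws C9-C3 as a triple bond and C1-N5 as a double bond. Partner A is `[CH2:3]=[C:9](C)[O:8]C`, which bears C3, H3, O8 and C9, and partner B is `C=C[C:1]#[N:5]`, which bears C1 and N5.

The forecaster judged the energy balance of this exchange to be unfavourable. It reasoned that C3-H3 was a strong vinylic bond without activation, and that conjugation with the double bond stabilised C9-O8. The forecaster argued that tightening C9-C3 to a triple bond would cost more than H3-N5 and O8-C1 would return, but it was mistaken to count that tightening as a cost: the new π bond returns energy, and the cost lies in the bonds that break. It thought that C1-N5 would also give up strength on going from a triple to a double bond. The forecaster concluded that the reaction should be markedly endothermic, and that the barrier should lie in the range of unassisted pericyclic fragmentations of unactivated bonds. It reasoned that a step of this kind should have a transition state resembling the products. By that point C9-O8 should be largely broken, and C3-H3 should be clearly stretched. The forecaster concluded that the transition state should be late.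

Now the calculation, beginning with the course of the path. The path runs in one stage. How long are the breaking bonds at the saddle point? Start with the hydrogen that leaves C3: the path opens with C3-H3 at 1.09 Å at the reactant end of the path, and the saddle point has C3-H3 at 1.62 Å at the transition state. The forecast of 1.40 Å for C3-H3 is 0.22 Å shorter than the calculated value. The bond from C9 to the oxygen opens with C9-O8 at 1.36 Å at the reactant end of the path, and the saddle point has C9-O8 at 1.65 Å at the transition state. The forecast of 2.00 Å for C9-O8 is 0.35 Å longer than the calculated value. On the forming side, the new bond to nitrogen shows H3-N5 at 1.15 Å, beside H3-N5 at 1.02 Å at the product end of the path. The new bond to C1 shows O8-C1 at 1.60 Å at the transition state, beside O8-C1 at 1.36 Å at the product end of the path.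

How far have the bonds come at that point? The charges are IAO charges and the bond orders are of Wiberg's kind, in the IAO basis, at B3LYP-D3(BJ)/def2-SVP. The bond order of C9-O8 at the transition state, 0.61, is larger than that of C3-H3, 0.29, and the bond order of H3-N5 at the transition state, 0.60, and that of O8-C1, 0.65, are about the same. The two multiple bonds of the ring show C9-C3 with a bond order of 2.10 at the transition state and C1-N5 with a bond order of 2.14. C3-H3 has made 70% of its change in bond order, and C9-O8 has made 43% of its change in bond order. On the forming side, H3-N5 has made 66% of its change in bond order, and O8-C1 has made 62% of its change in bond order. At the transition state, C9-O8 is less advanced than C3-H3, and at the transition state, C3-H3 and H3-N5 are about equally far along. The four forming and breaking bonds have made 60% of their change in bond order on average at the transition state, and the optimised structure has a synchronicity of 0.90 at the transition state. The blind forecast that the transition state would be late holds: the transition state is late.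

The cyano carbon pairs a charge of 0.14 e on C1 at the reactant end of the path with a charge of 0.28 e on C1 at the transition state. Its nitrogen partner pairs a charge of -0.23 e on N5 at the reactant end of the path with a charge of -0.38 e on N5 at the transition state. What do the frontier orbitals of the two molecules offer? The gap from the HOMO of partner A to the LUMO of partner B at B3LYP-D3(BJ)/def2-SVP, 4.4 eV, is smaller than the gap from the HOMO of partner B to the LUMO of partner A at B3LYP-D3(BJ)/def2-SVP, 9.1 eV.

Now the energies. What follows is electronic energy at ωB97M-V/def2-TZVP on geometries from B3LYP-D3(BJ)/def2-SVP in the gas phase wherever nothing else is named, with each barrier counted from the separated molecules. The overall balance of the step is a reaction energy in electronic energy between the separate, relaxed molecules of the two sides at ωB97M-V/def2-TZVP//B3LYP-D3(BJ)/def2-SVP in the gas phase that comes to 23.5 kcal/mol. What does it cost to bring the two partners into the geometry of the saddle point? The electronic distortion energy of partner B at B3LYP-D3(BJ)/def2-SVP in the gas phase, 20.8 kcal/mol, is smaller than that of partner A, 83.6 kcal/mol. The 83.6 kcal/mol of electronic energy to distort partner A, the 20.8 kcal/mol of electronic energy to distort partner B and the electronic interaction energy of -27.1 kcal/mol between them add up to the barrier of 77.3 kcal/mol in electronic energy above the separated molecules at B3LYP-D3(BJ)/def2-SVP in the gas phase. The final figure for the climb is an 83.0 kcal/mol barrier in electronic energy above the separated molecules at ωB97M-V/def2-TZVP//B3LYP-D3(BJ)/def2-SVP in the gas phase. The blind forecast of 62.0 kcal/mol for the barrier in electronic energy above the separated molecules at ωB97M-V/def2-TZVP//B3LYP-D3(BJ)/def2-SVP in the gas phase lies 21.0 kcal/mol under the calculated value.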